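What the forecaster could see was a pair of drawn reactants, a pair of drawn products and the bonds that change between them; what it could not see was any number from the calculation. The reactants are `C[C:7](O)=[O:4]` and `N/[C:2](=[N:8]/[H])[CH3:1]`, and the products are `N[C:2]#[N:8]` and `C[C:7](O)([OH:4])[CH3:1]`. Reading the two sides against each other, the methyl carbon C1 is bonded to C2 in the reactant and to C7 in the product, and H8 is bonded to N8 in the reactant and to O4 in the product. Two bonds form, C7-C1 and O4-H8, and two bonds break, C1-C2 and N8-H8. The reacting atoms C1, C2, N8, H8, O4 and C7 make up a ring of six atoms at the transition state.

From these drawings alone the forecaster reasoned toward a barrier. It reasoned that moving a methyl group from one carbon to another should be costly in itself, because the migrating carbon would have to bridge two centres with poor overlap. The forecaster judged the carboxyl carbon to be a weak electrophile, because its hydroxyl group was thought to donate into it. The forecaster thought that the amino group on the amidine carbon would help somewhat by stabilising the developing product. A high barrier was therefore expected.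

On the geometry, the forecaster pictured the hydrogen transfer as the easy part of the change. It expected the hydrogen to sit largely on the oxygen at the saddle point. The bond from the methyl carbon to the amidine carbon was expected to be strongly stretched, with the methyl group caught between the two carbons. The forecaster concluded from an energy-demanding reaction, an advanced hydrogen transfer and a strongly broken carbon-carbon bond that the transition state should be late.

Bond orders (Wiberg, IAO basis) and IAO charges are ours, at B3LYP-D3(BJ)/def2-SVP on the geometries of the RGD1 data set. The saddle point and the energies are that set's own: electronic energies at B3LYP-D3/TZVP in the gas phase, each side as the set optimised it, each molecule on its own. The set assigned the saddle point to this reaction with a trained classifier, and it reports no path followed from it at a DFT level.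

The geometry of the saddle point is the natural place to begin, and within it the transferred hydrogen. The optimised structure has O4-H8 at 1.12 Å at the transition state and N8-H8 at 1.36 Å. On the bond to oxygen, the forecast of 1.05 Å for O4-H8 is 0.07 Å shorter than the calculated value and counts as a hit. The methyl carbon is the other atom held between two partners. For it the calculation finds C1-C2 at 2.22 Å and C7-C1 at 2.23 Å. The forecast of 2.15 Å for C1-C2 is 0.07 Å shorter than the calculated value and counts as a hit.

Lengths say where the atoms stand; the bond orders say how the bonding is shared out among them. Among the forming bonds, the bond order of O4-H8 at the transition state, 0.51, is larger than that of C7-C1, 0.40. Among the breaking bonds, the bond order of C1-C2 at the transition state, 0.34, and that of N8-H8, 0.36, are about the same. Two further bonds of the ring change only in order, and the saddle point shows C2-N8 with a bond order of 2.33 at the transition state and C7-O4 with a bond order of 1.31.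

Each bond order can be set against its values on the two sides, which gives a share of the change for each bond. For the methyl carbon, C1-C2 has made 66% of its change in bond order, and C7-C1 has made 41% of its change in bond order. For the hydrogen, O4-H8 has made 59% of its change in bond order, and N8-H8 has made 61% of its change in bond order. About the two bonds of the methyl carbon the comparison is explicit: C1-C2 is further along than C7-C1 at the transition state. The four shares can be condensed into one figure: on average the four forming and breaking bonds stand at 57% of their change in bond order at the transition state. As to the character of the saddle point as a whole, the blind forecast that the transition state would be late does not hold: this is a central transition state.

The energies remain. Between the two sides the data set has a reaction energy of 19.8 kcal/mol. The back reaction has a reverse barrier above the separate products that comes to 59.5 kcal/mol. In the forward direction the saddle point corresponds to a barrier of 79.2 kcal/mol above the separate reactants. Regarding this height, the blind forecast of 85.0 kcal/mol for the barrier lies 5.8 kcal/mol over the calculated value.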